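Look with me at what is drawn before any number appears: `FC(F)[CH2:9][OH:3].CC[N:7]=[C:4](C)C>>FC(F)[CH:9]=[O:3].CC[NH:7][CH:4](C)C`. In the alcohol `[OH:3][CH2:9]C(F)F`, C9 carries a difluoromethyl group and H9, and O3 carries H3. In the imine `CC[N:7]=[C:4](C)C`, C4 carries two methyl groups and N7 carries an ethyl group. Now change one group: the partner `C[C:4](C)=[N:7]c1ccccc1Cl` has a 2-chlorophenyl group on N7 in place of the ethyl group. You can read the bookkeeping straight off the drawing. H9-C4 and H3-N7 form, while H9-C9 and O3-H3 break. C9-O3 rises to a double bond and C4-N7 drops to a single bond. Where does the change sit? It sits on N7, an atom that forms a bond to the former H3, and next to C4, an atom that forms a bond to the former H9.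

What should the swap do? The forecaster reasoned that a chlorine-bearing aryl group on N7 would spread charge from that nitrogen into the ring. It reasoned that this group should also make C4 more electrophilic. The forecaster expected the ethyl group to release electrons and to offer N7 no delocalization. The forecaster judged the electrophilicity of C4 to be decisive. It concluded that the 2-chlorophenyl member should have the lower barrier, and that a clear gap should separate the two.

For everything that follows, the setting, unless another is named: electronic energy, ωB97M-V/def2-TZVP//B3LYP-D3(BJ)/def2-SVP, the gas phase, with a barrier measured from the separated molecules. The blind forecast that the 2-chlorophenyl member would have the lower barrier does not hold: the barrier in electronic energy above the separated molecules at ωB97M-V/def2-TZVP//B3LYP-D3(BJ)/def2-SVP in the gas phase for the 2-chlorophenyl member, 29.3 kcal/mol, is higher than that for the ethyl member, 25.0 kcal/mol. On the size of the gap, the blind forecast of 3.0 kcal/mol for the gap by which the 2-chlorophenyl member would lie below the other, both barriers taken in electronic energy above the separated molecules at ωB97M-V/def2-TZVP//B3LYP-D3(BJ)/def2-SVP in the gas phase, came out 7.3 kcal/mol too large. In the calculation, the barrier in electronic energy above the separated molecules at ωB97M-V/def2-TZVP//B3LYP-D3(BJ)/def2-SVP in the gas phase of the 2-chlorophenyl member lies 4.3 kcal/mol above that of the ethyl member.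

So what do you see at each transition state? By bond order is meant the Wiberg bond order in the IAO basis, by charge the IAO charge, at B3LYP-D3(BJ)/def2-SVP. The transition state is central in both members. Begin with H3-N7, the bond on the atom that carries the change. At the transition state of the ethyl member, H9-C4 is less advanced than H3-N7, and H3-N7 is further along than H9-C4 at the transition state of the 2-chlorophenyl member. And O3-H3, on the other side of H3? At the transition state of the ethyl member, O3-H3 and H3-N7 are about equally far along, and at the transition state of the 2-chlorophenyl member, O3-H3 and H3-N7 are about equally far along. Now turn to H9, which sits between C9 and C4. At the transition state of the ethyl member, H9-C9 and H9-C4 are about equally far along, and H9-C9 and H9-C4 are about equally far along at the transition state of the 2-chlorophenyl member. Put the two members directly side by side, and the two members are about the same in the share of its change in bond order that H9-C4 has made, the share of its change in bond order that H3-N7 has made, the share of its change in bond order that H9-C9 has made, the share of its change in bond order that O3-H3 has made, the charge on H9, the charge on C9, the charge on O3, the charge on H3, the charge on C4 and the charge on N7, all at the transition state.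

Where does the step end? The reaction energy in electronic energy between the separate, relaxed molecules of the two sides at ωB97M-V/def2-TZVP//B3LYP-D3(BJ)/def2-SVP in the gas phase for the ethyl member, 5.0 kcal/mol, is higher than that for the 2-chlorophenyl member, 2.6 kcal/mol.

One question remains for you: how do the two barriers look with the method that supplied the geometries? The barrier in electronic energy above the separated molecules at B3LYP-D3(BJ)/def2-SVP in the gas phase for the ethyl member, 13.3 kcal/mol, is lower than that for the 2-chlorophenyl member, 16.4 kcal/mol.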